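You have the same two starting molecules for both paths today, `C[C:5](C)=[N+:3]=[N-:1]` and `Clc1ccc(C[C:2]#[CH:4])cc1`, and what differs is which end of one meets which carbon of the other. Read the labels with me. In the diazo compound, C5 carries two methyl groups and is drawn doubly bonded to N3, and N3 is drawn doubly bonded to N1, the terminal nitrogen. N3 holds the positive formal charge and N1 the negative one. In the alkyne, C2 and C4 share a triple bond. C4 carries a hydrogen, and C2 carries the methylene link to the chlorophenyl ring.

What can these two molecules do with each other? The ends of the chain, C5 and N1, can each bond to one carbon of the triple bond, and a ring closes. Count its atoms in a drawn product: C5, N3, N1, C2 and C4, five in all. Does anything leave? No, every atom of both molecules stands in each product, and the chlorine stays on its benzene ring.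

The fork lies in where C2 ends up. One way is the substituted carbon at nitrogen path, `C[C:5](C)=[N+:3]=[N-:1].Clc1ccc(C[C:2]#[CH:4])cc1>>C[C:5]1(C)[N:3]=[N:1][C:2](Cc2ccc(Cl)cc2)=[CH:4]1`. Here C5-C4 forms and N1-C2 forms, and C2 is bonded to nitrogen in the ring. The other way is the substituted carbon at carbon path, `C[C:5](C)=[N+:3]=[N-:1].Clc1ccc(C[C:2]#[CH:4])cc1>>C[C:5]1(C)[N:3]=[N:1][CH:4]=[C:2]1Cc1ccc(Cl)cc1`. Here C5-C2 forms and N1-C4 forms, and C2 is bonded to C5 in the ring. On each path two bonds form and C5-N3 drops to a single bond. The bond between C2 and C4 is drawn triple at the start and double in the ring.

What is open? How far have the new bonds come at each transition state? How high is each barrier? Can the calculation tell the two paths apart?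

You need one convention for the bonds: bond orders are Wiberg bond orders in the IAO basis, at B3LYP-D3(BJ)/def2-SVP. Follow the substituted carbon at nitrogen path now. The reacting atoms form a ring of five atoms, and the optimised structure has C5-C4 at 2.24 Å and N1-C2 at 2.39 Å at the transition state of the substituted carbon at nitrogen path. How far have these bonds come? C5-C4 has made 28% of its change in bond order, and N1-C2 has made 21% of its change in bond order.

Now take the substituted carbon at carbon path. Here the reacting atoms again form a ring of five atoms, and you find C5-C2 at 2.32 Å and N1-C4 at 2.27 Å at the transition state of the substituted carbon at carbon path. And the progress of these bonds? C5-C2 has made 28% of its change in bond order, and N1-C4 has made 24% of its change in bond order.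

How high is each barrier, then? One convention comes with the energies: unless something else is named, barriers are counted from the separated molecules and given in electronic energy, in the gas phase, at ωB97M-V/def2-TZVP//B3LYP-D3(BJ)/def2-SVP. Set the two paths side by side, and the barrier in electronic energy above the separated molecules at ωB97M-V/def2-TZVP//B3LYP-D3(BJ)/def2-SVP in the gas phase on the substituted carbon at nitrogen path, 12.0 kcal/mol, and that on the substituted carbon at carbon path, 12.9 kcal/mol, are about the same. What is the gap between them? The barrier in electronic energy above the separated molecules at ωB97M-V/def2-TZVP//B3LYP-D3(BJ)/def2-SVP in the gas phase of the substituted carbon at carbon path and that of the substituted carbon at nitrogen path lie 0.9 kcal/mol apart, which counts as about the same. What verdict can you write on the board? The substituted carbon at nitrogen path and the substituted carbon at carbon path lie too close to name a winner.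

Where do the two saddle points sit along their paths? The transition state is early in both paths. And the two ring products? The reaction energy in electronic energy between the separate, relaxed molecules of the two sides at ωB97M-V/def2-TZVP//B3LYP-D3(BJ)/def2-SVP in the gas phase on the substituted carbon at nitrogen path, -60.9 kcal/mol, and that on the substituted carbon at carbon path, -60.8 kcal/mol, are about the same. Finally, turn to the method that produced the geometries: the barrier in electronic energy above the separated molecules at B3LYP-D3(BJ)/def2-SVP in the gas phase on the substituted carbon at nitrogen path, 9.0 kcal/mol, and that on the substituted carbon at carbon path, 9.6 kcal/mol, are about the same.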